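`O=[C:5]1[CH:1]=[CH:9][C@H:3]1c1cccnc1>>O=[C:5]=[CH:1]/[CH:9]=[CH:3]/c1cccnc1`

`O=[C:5]1[CH:1]=[CH:9][C@@H:3]1C(F)(F)F>>O=[C:5]=[CH:1]/[CH:9]=[CH:3]/C(F)(F)F`

As drawn, from left to right, either reaction is an electrocyclic ring opening of a cyclobutenone to a vinylketene.

The single change between the two structures is the group on C3: a pyridine ring in the 3-pyridyl member, and a carbon bearing three fluorines in the trifluoromethyl member. In the 3-pyridyl member, the ring is bound through a carbon with one ring carbon between it and the nitrogen. Each reactant is a four-membered ring of carbon atoms that holds a ketone and one carbon-carbon double bond. C5 carries the oxygen, C1 and C9 are the two alkene carbons, and C3 is the saturated ring carbon, with one hydrogen and the varied group. C3 is bonded to C5 and to C9. The same bonds change in both members. C5-C3 breaks, and that opens the ring. C5-C1 rises to a double bond, C9-C3 rises to a double bond, and C1-C9 drops to a single bond. The varied group stands directly on C3, an atom of the bond that breaks. Each product is an open chain: a ketene made of the oxygen, C5 and C1, then the alkene C9-C3, with the varied group on C3 drawn trans to C1.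

Two barriers that lie 1.0 kcal/mol or less apart count as too close to call; both members' barriers are counted from the reactant at its lowest located minimum; the energies in both media rest on the geometries optimised in the gas phase; the barriers are told in electronic energy, all of them at B3LYP-D3(BJ)/def2-SVP.

The barriers in the gas phase are 18.7 kcal/mol for the 3-pyridyl member and 23.5 kcal/mol for the trifluoromethyl member; between the two lies a gap of 4.8 kcal/mol, the 3-pyridyl member being the lower.

The 3-pyridyl member's barrier stands at 19.4 kcal/mol and the trifluoromethyl member's at 23.9 kcal/mol in a conductor-like polarizable continuum model of toluene, a gap of 4.5 kcal/mol with the 3-pyridyl member as the lower.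

With the change of medium the 3-pyridyl member's barrier moves by +0.7 kcal/mol and the trifluoromethyl member's by +0.4 kcal/mol; the gap, the trifluoromethyl member's barrier less the 3-pyridyl member's, goes from +4.8 kcal/mol to +4.5 kcal/mol: a move of 0.3 kcal/mol.

Across 350 counted pairs of 307 reactions in this class, by size, the median move is 0.8 kcal/mol for a barrier and 0.2 kcal/mol for a gap, and eight gaps of ten move by 0.4 kcal/mol or less; among the 237 pairs with a called gap in the gas phase the order is the same in the conductor-like model of toluene for 224, the other way round for none and too close to call for 13; this pair is among those counted.

If a further pair of this class is in question, the gap in the conductor-like model of toluene is usually found within 0.4 kcal/mol of the gap in the gas phase; against a gap's 0.2 kcal/mol, a barrier's own median move is 0.8 kcal/mol: twice as much or more; none of these numbers says how accurate the continuum model is.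

With 0.3 kcal/mol, the move of this pair's gap lies within the 0.4 kcal/mol that eight of ten keep; and the order stands: the lower barrier is the 3-pyridyl member's in the gas phase and in the conductor-like model of toluene.

How often such an estimate holds was counted on some computed cases of the class; for further cases it may hold less often.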